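Question: what does "the barrier" of one saddle point mean, when several correct numbers can be quoted for it? In `C/[CH:6]=[CH:4]/Cl` the alkene carbon C6 carries a methyl group and C4 carries a chlorine atom. In `CC(C)[C:8](=[O:5])[O:3][OH:10]` the terminal oxygen O10 carries H10 and is bonded to O3, and O3 sits on the carbonyl carbon C8, which also bears O5 and an isopropyl group. Drawn whole, the step is `C/[CH:6]=[CH:4]/Cl.CC(C)[C:8](=[O:5])[O:3][OH:10]>>C[C@H:6]1[C@H:4](Cl)[O:10]1.CC(C)[C:8]([OH:5])=[O:3]`. Three bonds form and two break: C6-O10, C4-O10 and H10-O5 form, while O10-H10 and O10-O3 break. In the drawing C6-C4 and C8-O5 each drop to a single bond, and O3-C8 rises to a double bond. The step drawn here, read from left to right, is an epoxidation of an alkene by a peracid (the Prilezhaev reaction).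

How high is the saddle point? In which kind of energy, and from which zero? How far does the number move with the level of theory and the medium? The setting, unless another is named: electronic energy, ωB97M-V/def2-TZVP//B3LYP-D3(BJ)/def2-SVP, the gas phase, with a barrier measured from the separated molecules. The saddle point stands at a barrier of 26.5 kcal/mol in electronic energy above the separated molecules at ωB97M-V/def2-TZVP//B3LYP-D3(BJ)/def2-SVP in the gas phase.

The next kind of energy brings a barrier of 26.4 kcal/mol in electronic energy with zero-point energy above the separated molecules at ωB97M-V/def2-TZVP//B3LYP-D3(BJ)/def2-SVP in the gas phase. Enthalpy gives a barrier of 26.3 kcal/mol in enthalpy above the separated molecules at ωB97M-V/def2-TZVP//B3LYP-D3(BJ)/def2-SVP in the gas phase. The free energy of activation is the free energy of the saddle point minus that of the separated molecules, at a stated temperature and standard state. The harmonic treatment gives a barrier of 37.4 kcal/mol in free energy (harmonic, 1 atm) above the separated molecules at ωB97M-V/def2-TZVP//B3LYP-D3(BJ)/def2-SVP in the gas phase. Low modes after Grimme give a barrier of 38.8 kcal/mol in free energy (low modes after Grimme, 1 atm) above the separated molecules at ωB97M-V/def2-TZVP//B3LYP-D3(BJ)/def2-SVP in the gas phase. Under the other standard state the two treatments stand at a barrier of 35.6 kcal/mol in free energy (harmonic, 1 M) above the separated molecules at ωB97M-V/def2-TZVP//B3LYP-D3(BJ)/def2-SVP in the gas phase and a barrier of 36.9 kcal/mol in free energy (low modes after Grimme, 1 M) above the separated molecules at ωB97M-V/def2-TZVP//B3LYP-D3(BJ)/def2-SVP in the gas phase. As a shift, the barrier, counted from the separated molecules, rises by 10.4 kcal/mol when free energy (low modes after Grimme, 1 M) takes the place of electronic energy at B3LYP-D3(BJ)/def2-SVP in the gas phase.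

Now the level of theory, on unchanged geometries. Keeping the structures of the saddle point and of the minima on both sides as B3LYP-D3(BJ)/def2-SVP gave them, the barrier in electronic energy above the separated molecules in the gas phase is 14.1 kcal/mol at B3LYP-D3(BJ)/def2-SVP, 17.6 kcal/mol at B3LYP/6-31G(d), 19.2 kcal/mol at PBE0-D3(BJ)/def2-TZVP and 26.5 kcal/mol at ωB97M-V/def2-TZVP. Set against B3LYP-D3(BJ)/def2-SVP, B3LYP/6-31G(d)//B3LYP-D3(BJ)/def2-SVP raises the barrier, counted from the separated molecules, by 3.5 kcal/mol; both barriers are in electronic energy in the gas phase. Likewise, set against B3LYP-D3(BJ)/def2-SVP, PBE0-D3(BJ)/def2-TZVP//B3LYP-D3(BJ)/def2-SVP raises the barrier, counted from the separated molecules, by 5.1 kcal/mol; both barriers are in electronic energy in the gas phase.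

How far does a continuum solvent shift the barrier? The barrier, counted from the separated molecules, falls by 1.9 kcal/mol on the way from the gas phase into a conductor-like polarizable continuum model of acetonitrile, at B3LYP-D3(BJ)/def2-SVP, in electronic energy. Beside it, the barrier, counted from the separated molecules, moves by 0.9 kcal/mol on the way from the gas phase into the SMD (solvation model based on density) continuum model of acetonitrile, at B3LYP-D3(BJ)/def2-SVP, in electronic energy: the two values count as about the same. For the other solvent, the barrier, counted from the separated molecules, moves by 0.9 kcal/mol on the way from the gas phase into a conductor-like polarizable continuum model of toluene, at B3LYP-D3(BJ)/def2-SVP, in electronic energy: the two values count as about the same. Next to that, the barrier, counted from the separated molecules, moves by 0.0 kcal/mol on the way from the gas phase into the SMD (solvation model based on density) continuum model of toluene, at B3LYP-D3(BJ)/def2-SVP, in electronic energy: the two values count as about the same.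

Where does the step lead? The step shows a reaction energy that comes to -53.9 kcal/mol in electronic energy between the minima at the two ends of the path at B3LYP-D3(BJ)/def2-SVP in the gas phase. The path reaches a reaction energy that comes to -54.1 kcal/mol in electronic energy between the minima at the two ends of the path at ωB97M-V/def2-TZVP//B3LYP-D3(BJ)/def2-SVP in the gas phase.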